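`C/[CH:5]=[CH:6]\[CH2:2][O:8]/[CH:3]=[CH:7]/c1ccncc1`

Two bonds carry this step: C7-C5 forms and O8-C2 breaks. The reactant `C/[CH:5]=[CH:6]\[CH2:2][O:8]/[CH:3]=[CH:7]/c1ccncc1` links an allyl part, C5, C6 and C2, through O8 to a vinyl part, C3 and C7, and C7 bears the pyridyl ring.

What happens to the bonds in between? C3-O8 rises to a double bond, and so does C2-C6. C7-C3 drops to a single bond, and so does C6-C5. The product `C[C@H:5]([CH:6]=[CH2:2])[C@H:7](c1ccncc1)[CH:3]=[O:8]` is an aldehyde with a terminal vinyl group, and C5 and C7 have become stereocentres.

What shape do the reacting atoms take at the saddle point? There C5, C6, C2, O8, C3 and C7 form a ring of six atoms, and the calculation finds it as a boat. The saddle point and the minima on both sides were optimised at B3LYP-D3(BJ)/def2-SVP in the gas phase; every other level named below is a single point on those structures.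

How high is the barrier, and how does the number depend on the level that evaluates it? A convention comes ahead of the numbers: unless something else is named, an energy here is an electronic energy at B3LYP-D3(BJ)/def2-SVP in the gas phase, and a barrier is counted from the reactant at its lowest located minimum.

At the level of the geometries the computed result is a 29.8 kcal/mol barrier in electronic energy above the reactant at its lowest located minimum at B3LYP-D3(BJ)/def2-SVP in the gas phase.

What does the same functional give when the dispersion term is left away? That single-point evaluation yields a 33.5 kcal/mol barrier in electronic energy above the reactant at its lowest located minimum at B3LYP/def2-SVP//B3LYP-D3(BJ)/def2-SVP in the gas phase. On the part of the term itself, at B3LYP-D3(BJ)/def2-SVP, in electronic energy, the D3(BJ) dispersion term lowers the barrier, counted from the reactant at its lowest located minimum, by 3.6 kcal/mol.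

What does the other basis set give? Here the calculation returns a 28.0 kcal/mol barrier in electronic energy above the reactant at its lowest located minimum at B3LYP-D3(BJ)/def2-TZVP//B3LYP-D3(BJ)/def2-SVP in the gas phase.

Two other functionals remain. One of them leads to a 38.0 kcal/mol barrier in electronic energy above the reactant at its lowest located minimum at M06-2X/def2-TZVP//B3LYP-D3(BJ)/def2-SVP in the gas phase. The other one leads to a 33.8 kcal/mol barrier in electronic energy above the reactant at its lowest located minimum at PBE0-D3(BJ)/def2-SVP//B3LYP-D3(BJ)/def2-SVP in the gas phase.

Does the reaction energy depend on the level too? At the level of the geometries the step has a reaction energy in electronic energy between the separate, relaxed molecules of the two sides at B3LYP-D3(BJ)/def2-SVP in the gas phase that comes to -10.4 kcal/mol. With the dispersion term left away it has a reaction energy in electronic energy between the separate, relaxed molecules of the two sides at B3LYP/def2-SVP//B3LYP-D3(BJ)/def2-SVP in the gas phase that comes to -7.0 kcal/mol. The next level gives a reaction energy in electronic energy between the separate, relaxed molecules of the two sides at B3LYP-D3(BJ)/def2-TZVP//B3LYP-D3(BJ)/def2-SVP in the gas phase that comes to -10.3 kcal/mol. Then comes a reaction energy in electronic energy between the separate, relaxed molecules of the two sides at M06-2X/def2-TZVP//B3LYP-D3(BJ)/def2-SVP in the gas phase that comes to -10.4 kcal/mol. The remaining one gives a reaction energy in electronic energy between the separate, relaxed molecules of the two sides at PBE0-D3(BJ)/def2-SVP//B3LYP-D3(BJ)/def2-SVP in the gas phase that comes to -11.3 kcal/mol.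

Now the shifts of the barrier against the level of the geometries, in the same order of levels. For the other basis set, set against B3LYP-D3(BJ)/def2-SVP, B3LYP-D3(BJ)/def2-TZVP//B3LYP-D3(BJ)/def2-SVP lowers the barrier, counted from the reactant at its lowest located minimum, by 1.8 kcal/mol, both in electronic energy in the gas phase. Set against B3LYP-D3(BJ)/def2-SVP, M06-2X/def2-TZVP//B3LYP-D3(BJ)/def2-SVP raises the barrier, counted from the reactant at its lowest located minimum, by 8.2 kcal/mol, both in electronic energy in the gas phase. Set against B3LYP-D3(BJ)/def2-SVP, PBE0-D3(BJ)/def2-SVP//B3LYP-D3(BJ)/def2-SVP raises the barrier, counted from the reactant at its lowest located minimum, by 4.0 kcal/mol, both in electronic energy in the gas phase.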